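You ask: how high is the barrier of this step, given that one saddle point can be quoted as several numbers?

Look first at the drawing: `C=C(C(C)=O)/[CH:3]=[CH:1]\[CH:7]=[CH:5]/[CH3:4]>>C=C(C(C)=O)[CH2:3]/[CH:1]=[CH:7]\[CH:5]=[CH2:4]`. C4 is a methyl carbon and carries H4. Its neighbour C5 is double-bonded to C7. At the other end of the chain, C3 is double-bonded to C1 and joined to a carbon that bears a methylene group and an acetyl group. The C4-H4 bond breaks and the H4-C3 bond forms. C5-C7 drops to a single bond and C1-C3 drops to a single bond. C4-C5 rises to a double bond and C7-C1 rises to a double bond.

As drawn, from left to right, this step is a [1,5]-sigmatropic hydrogen shift.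

The forecaster reasoned that the hydrogen would move in one concerted pericyclic step through a cyclic transition state. It reasoned that the ketone and its methylene were conjugated with the diene in the reactant. It expected that link to be lost in the product once C3 became saturated. The forecaster judged that trading an internal double bond for a terminal methylene would also disfavor the product. It expected a product above the reactant on both counts. The transition state should keep only part of the conjugation, and the barrier should sit a little above that of a plain shift.

Now we need a convention for the numbers. Here the level is ωB97M-V/def2-TZVP//B3LYP-D3(BJ)/def2-SVP in the gas phase, energies are told in electronic energy and a barrier is measured from the reactant at its lowest located minimum, save where something else is named.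

The calculation gives a barrier of 39.0 kcal/mol at ωB97M-V/def2-TZVP//B3LYP-D3(BJ)/def2-SVP in the gas phase, in electronic energy, above the reactant at its lowest located minimum. The blind forecast of 36.0 kcal/mol for the barrier in electronic energy above the reactant at its lowest located minimum at ωB97M-V/def2-TZVP//B3LYP-D3(BJ)/def2-SVP in the gas phase turned out 3.0 kcal/mol too low.

That is the bare electronic energy, so let us go through the other kinds in turn. Zero-point energy is the vibrational energy that a molecule keeps even in its lowest vibrational state. With that term included, the calculation has a barrier of 36.2 kcal/mol at ωB97M-V/def2-TZVP//B3LYP-D3(BJ)/def2-SVP in the gas phase, in electronic energy with zero-point energy, above the reactant at its lowest located minimum. Enthalpy comes next, with a barrier of 35.3 kcal/mol at ωB97M-V/def2-TZVP//B3LYP-D3(BJ)/def2-SVP in the gas phase, in enthalpy, above the reactant at its lowest located minimum. Free energy then enters as a barrier of 37.5 kcal/mol at ωB97M-V/def2-TZVP//B3LYP-D3(BJ)/def2-SVP in the gas phase, in free energy (harmonic, 1 atm), above the reactant at its lowest located minimum. Treating the low modes after Grimme brings us to a barrier of 37.2 kcal/mol at ωB97M-V/def2-TZVP//B3LYP-D3(BJ)/def2-SVP in the gas phase, in free energy (low modes after Grimme, 1 atm), above the reactant at its lowest located minimum. Switching the standard state, we arrive at a barrier of 37.5 kcal/mol at ωB97M-V/def2-TZVP//B3LYP-D3(BJ)/def2-SVP in the gas phase, in free energy (harmonic, 1 M), above the reactant at its lowest located minimum. The low-mode treatment on that standard state stands at a barrier of 37.2 kcal/mol at ωB97M-V/def2-TZVP//B3LYP-D3(BJ)/def2-SVP in the gas phase, in free energy (low modes after Grimme, 1 M), above the reactant at its lowest located minimum.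

The starting point of the count is a choice too. Measured from where the path itself begins, the climb comes out as a barrier of 37.3 kcal/mol at ωB97M-V/def2-TZVP//B3LYP-D3(BJ)/def2-SVP in the gas phase, in electronic energy, above the minimum at the reactant end of the path.

Now for where the step leads. The step carries a 0.8 kcal/mol reaction energy at ωB97M-V/def2-TZVP//B3LYP-D3(BJ)/def2-SVP in the gas phase, in electronic energy, between the reactant and the product, each at its lowest located minimum. The blind forecast of 4.0 kcal/mol for the reaction energy in electronic energy between the reactant and the product, each at its lowest located minimum at ωB97M-V/def2-TZVP//B3LYP-D3(BJ)/def2-SVP in the gas phase turned out 3.2 kcal/mol too high. The path carries a 0.7 kcal/mol reaction energy at ωB97M-V/def2-TZVP//B3LYP-D3(BJ)/def2-SVP in the gas phase, in electronic energy, between the minima at the two ends of the path. The same path shows a 2.7 kcal/mol reaction energy at B3LYP-D3(BJ)/def2-SVP in the gas phase, in electronic energy, between the minima at the two ends of the path.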